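Exam question: follow the step `COC(=O)c1ccc([C@H:8]2[CH:9]=[C:6](C(F)(F)F)[O:1]2)cc1>>COC(=O)c1ccc(/[CH:8]=[CH:9]/[C:6](C(F)(F)F)=[O:1])cc1` along its path, and say how high its barrier is and where its transition state lies.

At the reactant end of the path stands `COC(=O)c1ccc([C@H:8]2[CH:9]=[C:6](C(F)(F)F)[O:1]2)cc1`, with every bond as drawn. Its four-membered ring is made of O1, C8, C9 and C6. O1 is joined to both C6 and C8, and the ring's one double bond is C6-C9. C6 carries the trifluoromethyl group. C8 carries a hydrogen and a benzene ring, and the methyl ester group stands para to C8 on that benzene ring. C9 carries a hydrogen and links C8 to C6. As drawn, from left to right, this step is a four-electron ring opening of a 2H-oxete.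

In `COC(=O)c1ccc(/[CH:8]=[CH:9]/[C:6](C(F)(F)F)=[O:1])cc1` the four-membered ring is gone: C8 and C9 share a trans double bond, the benzene ring stays on C8, and O1 is a carbonyl oxygen on C6, next to the trifluoromethyl group. To get there, O1-C8 breaks. O1-C6 rises to a double bond, C9-C8 rises to a double bond, and C6-C9 drops to a single bond. Three things are open: the length of O1-C8 along the way, the place of the transition state, and the height of the barrier.

What follows is electronic energy at B3LYP-D3(BJ)/def2-SVP in the gas phase wherever nothing else is named, with each barrier counted from the minimum at the reactant end of the path. Bond orders are Wiberg bond orders in the IAO basis. Along the path the bonds change in one stage.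

What are the length and the bond order of O1-C8 on the way up? At 27% of the stretch of the path in which the bonds change the electronic energy at B3LYP-D3(BJ)/def2-SVP in the gas phase is 11.3 kcal/mol above the minimum at the reactant end of the path, with O1-C8 at 1.75 Å (bond order 0.73).

Where does the transition state lie? The transition state lies at 55% of the stretch of the path in which the bonds change. How far has the bond change come there? Judged by how far the bond change has come at the transition state, 49% (under 40% early, over 60% late), the transition state is central; the per cent of the stretch says where it lies on the way, which is another measure. And where on the path is O1-C8 half changed? O1-C8 is half changed at 56% of the stretch of the path in which the bonds change.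

How high is the barrier? The computed profile has a barrier in electronic energy above the minimum at the reactant end of the path at B3LYP-D3(BJ)/def2-SVP in the gas phase that comes to 15.9 kcal/mol. Beside it the calculation places a barrier in electronic energy above the minimum at the reactant end of the path at ωB97M-V/def2-TZVP//B3LYP-D3(BJ)/def2-SVP in the gas phase that comes to 20.2 kcal/mol.

What are the length and the bond order of O1-C8 on the product side of the transition state? At 73% of the stretch of the path in which the bonds change the electronic energy at B3LYP-D3(BJ)/def2-SVP in the gas phase is 13.1 kcal/mol above the minimum at the reactant end of the path, with O1-C8 at 2.12 Å (bond order 0.28).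

The point at 73% of that stretch is not the path's end: its energy stands 46.1 kcal/mol above the minimum at the product end of the path. The step as drawn has a reaction energy of -33.0 kcal/mol in electronic energy between the minima at the two ends of the path at B3LYP-D3(BJ)/def2-SVP in the gas phase.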